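Which bonds have to be made and broken in `CCC[CH2:7][C:2]Cl>>CCC/[CH:7]=[CH:2]\Cl`, and what does each side of the step consist of?

The step drawn here, read from left to right, is a 1,2-shift of hydrogen in a singlet carbene.

The bond H7-C2 has to be made and the bond H7-C7 has to be broken, so H7 passes from C7 to the neighbouring C2. The reactant is a chlorocarbene: an open chain of five carbons whose end atom C2 is the carbene carbon, with two drawn bonds and no hydrogen. Chlorine sits on C2, and C7, the next carbon along the chain, is a methylene group that carries H7 and a propyl chain. The product is an isomer of the reactant, a chloroalkene in which C2 bears the former H7 as its one hydrogen. The single bond C7-C2 of the reactant rises to a double bond. As drawn, the propyl chain on C7 and the chlorine on C2 lie on one side of that double bond, the cis arrangement.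

In this class one molecule becomes another; geometries, harmonic frequencies and energies are all computed at B3LYP-D3(BJ)/def2-SVP in the gas phase; each reaction energy is the difference between the reactant and the product, each at its lowest located minimum: what the product side has, less what the reactant side has; 298.15 K, every species an ideal gas at 1 atm. A correction of +2.4 kcal/mol leads from this step's reaction energy of -62.4 kcal/mol in electronic energy to -60.0 kcal/mol in free energy. The entropy term alone comes to +0.9 kcal/mol: as many molecules leave as entered, and what changes is mostly vibration; the remaining +1.5 kcal/mol of the correction comes from zero-point energy and thermal enthalpy. Leaving the class aside and counting all 14,077 computed steps in which one molecule becomes another, none larger than 26 non-hydrogen atoms, 0.0 kcal/mol is the median correction, and from -1.7 kcal/mol to +2.8 kcal/mol lie four in five; where no class is known, nothing is added to the electronic reaction energy; keep a margin of 2.8 kcal/mol. In this one class 117 steps are counted: median correction +1.7 kcal/mol, four fifths of them between +0.3 kcal/mol and +2.8 kcal/mol; this step lies inside that range. The class's rule gives a further step's reaction energy in free energy as its electronic reaction energy plus 1.7 kcal/mol, give or take 1.4 kcal/mol (how far that range reaches from its median); neither margin says how accurate a reaction energy is at this level: each measures the spread of the correction. On this step the coarser rule adds nothing: -62.4 kcal/mol against -60.0 kcal/mol computed, 2.4 kcal/mol apart, inside the coarser rule's margin of 2.8 kcal/mol. The class's rule yields -62.4 kcal/mol plus 1.7 kcal/mol, that is -60.7 kcal/mol, and leaves 0.7 kcal/mol to the computed -60.0 kcal/mol: inside the class's margin of 1.4 kcal/mol; the nearer estimate is the class's.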